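`C[C:1](=[S:9])[O:6][c:7]1ccc(C#N)cc1`

We have two bonds to deal with on this board: C7-S9 forms and C7-O6 breaks, in the step `C[C:1](=[S:9])[O:6][c:7]1ccc(C#N)cc1>>C[C:1]([S:9][c:7]1ccc(C#N)cc1)=[O:6]`. The step drawn here, read from left to right, is a 1,3 shift of an aryl group from oxygen to sulfur in O-aryl thiono compounds.

Let us read the drawing slowly. On the left, O6 bridges C1 and C7, and S9 is doubly bonded to C1. C1 also carries a methyl group, and it stays joined to both O6 and S9 on each side of the arrow. C7 is a carbon of the benzene ring. That ring has six carbons and carries a cyano group opposite the carbon that bears the bridging atom. On the right, S9 is the bridge between C1 and C7, and O6 is the atom doubly bonded to C1. So C7 changes its partner from O6 to S9, O6-C1 rises to a double bond, and C1-S9 drops to a single bond.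

We have three things to find out: where the transition state lies, how high it stands, and how the two ends of the path compare in energy. We fix our terms on the board. The level is B3LYP-D3(BJ)/def2-SVP in the gas phase, the energies are given in electronic energy and a barrier is counted from the minimum at the reactant end of the path, unless something else is named. By bond order is meant the Wiberg bond order in the IAO basis, by charge the IAO charge.

Now we follow C7 along the path. Where does the transition state lie? The transition state comes at 49% of the stretch of the path in which the bonds change. Watching C7 and its bonds to S9 and O6 there, we find that 49% of the way along the stretch of the path in which the bonds change, the electronic energy at B3LYP-D3(BJ)/def2-SVP in the gas phase lies 39.5 kcal/mol above the minimum at the reactant end of the path; C7-S9 measures 2.25 Å (bond order 0.57), C7-O6 measures 1.83 Å (0.46). How far have the two bonds come at that saddle point, taken on average? Early or late is judged here by the bond orders: on average the two forming and breaking bonds have come 53% of their way at the transition state (early under 40%, late over 60%), which makes it central; the place on the way, in per cent of the stretch, is a second measure. The path has a single stage.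

How high is the transition state? The calculation arrives at a 39.5 kcal/mol barrier in electronic energy above the minimum at the reactant end of the path at B3LYP-D3(BJ)/def2-SVP in the gas phase. Right beside it stands a 41.2 kcal/mol barrier in electronic energy above the minimum at the reactant end of the path at ωB97M-V/def2-TZVP//B3LYP-D3(BJ)/def2-SVP in the gas phase.

Then we look again at C7-S9 and C7-O6, and 99% of the way along the stretch of the path in which the bonds change, the electronic energy at B3LYP-D3(BJ)/def2-SVP in the gas phase lies 9.9 kcal/mol above the minimum at the reactant end of the path; C7-S9 measures 1.93 Å (bond order 0.96), C7-O6 measures 2.29 Å (0.04). The point at 99% of that stretch is not the path's end: its energy stands 20.8 kcal/mol above the minimum at the product end of the path. For the step as a whole, the calculation gives a reaction energy of -10.9 kcal/mol in electronic energy between the minima at the two ends of the path at B3LYP-D3(BJ)/def2-SVP in the gas phase.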